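`COC(=O)[C@@H]1[C@@H](OC)[C@@H:2]2[N:9]=[N:4][C@H:6]1[CH:3]=[N:1]2`

The molecule has two bridgehead carbons, C2 and C6. C2 bears a hydrogen and is bonded to N9, to N1 and to the ring carbon that holds the methoxy group. C6 bears a hydrogen and is bonded to N4, to C3 and to the ring carbon that holds the ester group. Three bridges of two atoms each run between the bridgeheads: N4 and N9, joined by a double bond; C3 and N1, also joined by a double bond; and the two carbons with the substituents. The methoxy group and the ester group each stand one carbon away from a bridgehead.

The step as drawn is `COC(=O)[C@@H]1[C@@H](OC)[C@@H:2]2[N:9]=[N:4][C@H:6]1[CH:3]=[N:1]2>>COC(=O)[C@@H]1[C@@H](OC)[CH:2]=[N:1][CH:3]=[CH:6]1.[N:4]#[N:9]`. What changes in it? C6-N4 breaks and N9-C2 breaks, and the two nitrogen atoms leave as dinitrogen. C6-C3 rises to a double bond, C2-N1 gains double-bond character, N4-N9 rises to a triple bond and N1-C3 drops to a single bond. The remaining product keeps a ring of six atoms.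

The step drawn here, read from left to right, is a retro-Diels-Alder loss of dinitrogen from the bicyclic adduct of an azine and an alkene.

How high is the saddle point of this step? And what happens to that number when its starting point, its level or its medium is changed? The setting, unless another is named: electronic energy, ωB97M-V/def2-TZVP//B3LYP-D3(BJ)/def2-SVP, the gas phase; a barrier is measured from the reactant at its lowest located minimum. The calculation finds a barrier of 10.7 kcal/mol in electronic energy above the reactant at its lowest located minimum at ωB97M-V/def2-TZVP//B3LYP-D3(BJ)/def2-SVP in the gas phase.

From where else can the count begin? One molecule stands on the left of the arrow. The minimum at the reactant end of the path is a starting point of its own. From it the computed profile reaches a barrier of 10.7 kcal/mol in electronic energy above the minimum at the reactant end of the path at ωB97M-V/def2-TZVP//B3LYP-D3(BJ)/def2-SVP in the gas phase.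

What do other levels make of the same geometries? One set of structures, the saddle point and the minima on both sides as optimised at B3LYP-D3(BJ)/def2-SVP, gives a barrier in electronic energy above the reactant at its lowest located minimum in the gas phase of 7.5 kcal/mol at B3LYP-D3(BJ)/def2-SVP, 7.0 kcal/mol at B3LYP/6-31G(d), 11.1 kcal/mol at ωB97X-D/6-311+G(d,p), 11.0 kcal/mol at ωB97X-D/def2-TZVP and 10.7 kcal/mol at ωB97M-V/def2-TZVP.

How far does each of these move the barrier against the level of the geometries? Take them in turn: going from B3LYP-D3(BJ)/def2-SVP to B3LYP/6-31G(d)//B3LYP-D3(BJ)/def2-SVP, in electronic energy in the gas phase, moves the barrier, counted from the reactant at its lowest located minimum, by 0.5 kcal/mol, which counts as about the same. Next, going from B3LYP-D3(BJ)/def2-SVP to ωB97X-D/6-311+G(d,p)//B3LYP-D3(BJ)/def2-SVP, in electronic energy in the gas phase, raises the barrier, counted from the reactant at its lowest located minimum, by 3.6 kcal/mol. Then going from B3LYP-D3(BJ)/def2-SVP to ωB97X-D/def2-TZVP//B3LYP-D3(BJ)/def2-SVP, in electronic energy in the gas phase, raises the barrier, counted from the reactant at its lowest located minimum, by 3.5 kcal/mol.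

What happens when the molecule leaves the gas phase for a continuum? Three models answer this, one at a time. Here going from the gas phase to the SMD (solvation model based on density) continuum model of toluene at B3LYP-D3(BJ)/def2-SVP, in electronic energy, raises the barrier, counted from the reactant at its lowest located minimum, by 1.2 kcal/mol. Next, going from the gas phase to a conductor-like polarizable continuum model of acetonitrile at B3LYP-D3(BJ)/def2-SVP, in electronic energy, raises the barrier, counted from the reactant at its lowest located minimum, by 1.9 kcal/mol. Then going from the gas phase to the SMD (solvation model based on density) continuum model of acetonitrile at B3LYP-D3(BJ)/def2-SVP, in electronic energy, raises the barrier, counted from the reactant at its lowest located minimum, by 2.4 kcal/mol.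

Where does the step lead?

The step has a -33.5 kcal/mol reaction energy in electronic energy between the minima at the two ends of the path at B3LYP-D3(BJ)/def2-SVP in the gas phase. The step also has a -36.0 kcal/mol reaction energy in electronic energy between the minima at the two ends of the path at ωB97M-V/def2-TZVP//B3LYP-D3(BJ)/def2-SVP in the gas phase.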